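Let us start from what is drawn. The reactant `[CH2:5]=[CH:10][CH2:8][O:4][c:1]1[cH:9][cH:6][cH:11]cc1C1CC1` is a benzene ring whose carbon C1 carries an ether oxygen, O4, and O4 carries an allyl chain running C8, C10, C5. On one side of C1 sits the ring carbon that bears the cyclopropyl group; on the other side sits C9, which bears only a hydrogen. In the step we are drawing, C9-C5 forms and O4-C8 breaks, and we arrive at `[CH2:8]=[CH:10][CH2:5][C@H:9]1[CH:6]=[CH:11]C=C(C2CC2)[C:1]1=[O:4]`, where C1 and O4 make up a carbonyl group and C9 holds the allyl group. At the saddle point six of the labelled atoms close a ring, and its shape is a chair.

What would we say with no computer at hand? The forecaster reasoned that the cyclopropyl group lies away from C9 and should leave the barrier almost untouched. It expected the barrier typical of an allyl aryl ether with nothing on it to help the shift. For the reaction energy, the forecaster argued that the new carbonyl group and the new carbon-carbon bond should slightly outweigh what the ring and the ether bond give up, so that the step would come out a little downhill.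

Now we need an energy, and a convention for it: barriers are counted from the reactant at its lowest located minimum; unless something else is named they are given in electronic energy, in the gas phase, at ωB97M-V/def2-TZVP//B3LYP-D3(BJ)/def2-SVP. With that settled, the chair saddle point stands at a 38.9 kcal/mol barrier in electronic energy above the reactant at its lowest located minimum at ωB97M-V/def2-TZVP//B3LYP-D3(BJ)/def2-SVP in the gas phase. On the height of the climb, the blind forecast of 31.0 kcal/mol for the barrier in electronic energy above the reactant at its lowest located minimum at ωB97M-V/def2-TZVP//B3LYP-D3(BJ)/def2-SVP in the gas phase was 7.9 kcal/mol too low. The blind forecast of -6.0 kcal/mol for the reaction energy in electronic energy between the separate, relaxed molecules of the two sides at ωB97M-V/def2-TZVP//B3LYP-D3(BJ)/def2-SVP in the gas phase was 14.2 kcal/mol too low.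

We walk through the kinds of energy next. Adding zero-point energy gives a 37.5 kcal/mol barrier in electronic energy with zero-point energy above the reactant at its lowest located minimum at ωB97M-V/def2-TZVP//B3LYP-D3(BJ)/def2-SVP in the gas phase. The thermal step beyond that: going from electronic energy to enthalpy at B3LYP-D3(BJ)/def2-SVP in the gas phase lowers the barrier, counted from the reactant at its lowest located minimum, by 1.8 kcal/mol.

The free energy of activation is the difference in free energy between the saddle point and the reactant, with thermal and entropic terms included. For our ether we write down a 38.5 kcal/mol barrier in free energy (harmonic, 1 M) above the reactant at its lowest located minimum at ωB97M-V/def2-TZVP//B3LYP-D3(BJ)/def2-SVP in the gas phase. With the soft vibrations handled the other way we have a 38.0 kcal/mol barrier in free energy (low modes after Grimme, 1 M) above the reactant at its lowest located minimum at ωB97M-V/def2-TZVP//B3LYP-D3(BJ)/def2-SVP in the gas phase.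

Finally we keep the geometries and change the level: the barrier in electronic energy above the reactant at its lowest located minimum in the gas phase, always with the saddle point and the minima on both sides as optimised at B3LYP-D3(BJ)/def2-SVP, comes to 32.4 kcal/mol at B3LYP-D3(BJ)/def2-SVP, 38.4 kcal/mol at M06-2X/6-311+G(d,p), 35.7 kcal/mol at PBE0-D3(BJ)/def2-SVP, 40.5 kcal/mol at ωB97X-D/def2-SVP and 38.9 kcal/mol at ωB97M-V/def2-TZVP.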